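In `CC(C)[C:11]1=[C:5](C)[CH2:10][CH:7]=[CH:6][CH2:8]1>>CC(C)[c:11]1[c:5](C)[cH:10][cH:7][cH:6][cH:8]1.[H][H]` the bond to be made is H8-H10, and the bonds to be broken are H8-C8 and C10-H10.

As drawn, from left to right, this step is a loss of dihydrogen from a cyclohexa-1,4-diene to an arene.

What is the reactant? `C[C:5]1=[C:11](C(C)C)[CH2:8][CH:6]=[CH:7][CH2:10]1` is a six-membered carbon ring that runs C11, C5, C10, C7, C6, C8 and back to C11. C11-C5 and C7-C6 are its two double bonds, and C10 and C8 are methylene carbons that face each other across the ring.

What sits at the reacting atoms? C10 carries H10 and a further hydrogen; its ring neighbours are C5, which bears a methyl group, and C7, which bears one hydrogen. C8 carries H8 and a further hydrogen; its ring neighbours are C11, which bears an isopropyl group, and C6, which bears one hydrogen.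

What is new in the product? `C[c:5]1[cH:10][cH:7][cH:6][cH:8][c:11]1C(C)C` has an arene ring in which C10 and C8 each bear one hydrogen, and C5-C10, C10-C7, C8-C6 and C8-C11 gain double-bond character. Beside it stands dihydrogen, `[H][H]`.

Geometries from B3LYP-D3(BJ)/def2-SVP; on them electronic energies in the gas phase, barriers from the reactant at its lowest located minimum.

This step's barrier reads 47.0 kcal/mol at B3LYP/def2-SVP and 44.8 kcal/mol at B3LYP-D3(BJ)/def2-SVP, a move by -2.2 kcal/mol. For that change the class's median is -2.3 kcal/mol over 100 steps computed alike; eight of ten lie between -2.5 kcal/mol and -1.9 kcal/mol; this step lies inside that span. Take the barrier at B3LYP/def2-SVP of a next step computed alike and add the median of its class; the barrier at B3LYP-D3(BJ)/def2-SVP should lie within 0.4 kcal/mol of that: it held in eight of ten or more of these steps. This step's own barriers, 47.0 kcal/mol at B3LYP/def2-SVP and 44.8 kcal/mol at B3LYP-D3(BJ)/def2-SVP, differ by 2.2 kcal/mol; the sum with the median, 44.7 kcal/mol, is 0.1 kcal/mol off, within the allowance. This step belongs to the 100 steps counted.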